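Student: What has to change in this step, `c12[C@@H](CCC3=C(COC3=O)c1[c:9]c(c(C)c2)OC[CH:8]=[CH2:5])C>>c12[C@@H](CCC3=C(c1[c:9]1[C@H:8](COc1c(c2)C)[CH2:5])COC3=O)C`, and how high does the barrier lie?

Tutor: C8-C9 has to form, and it is the one new bond in the drawing. C5-C8, the double bond of the allyl group, turns into a single bond. No bond breaks outright. The change drawn is a closure of a five-membered ring by an aryl radical on an allyl group.

Now read the neighbours. C9 is the radical carbon of the aromatic ring, and it sits between the ring carbon that carries the oxygen and the ring carbon that carries the lactone ring. That oxygen is tied through a methylene group to C8, and C5 is the terminal methylene of the allyl group. In the product, C8 is bonded to C9, to that methylene group and to C5, and the radical is drawn on C5.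

So two questions come up about the transition state. How close are C8 and C9 there? And how far has C5-C8 stretched?

The saddle point shows C8-C9 measuring 2.25 Å at the saddle, alongside a C5-C8 distance of 1.35 Å in the transition structure. For comparison, the calculation yields C5-C8 at 1.32 Å at the start of the path, and a C5-C8 distance of 1.49 Å at the product end. In the product, the new bond has C8-C9 of length 1.52 Å at the path's end.

How high is the barrier to this closure, and what energy goes with the whole step? For what comes next, numbers mean gas-phase electronic energy, counted from the path's first minimum. The origin of the geometries and energies is a neural network potential, OrbMol v2. The calculation yields a 4.4 kcal/mol barrier. The step as a whole comes with a -29.8 kcal/mol reaction energy from one end of the path to the other. The path was followed from one starting conformer. The potential imitates ωB97M-V/def2-TZVPD.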